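Note to self, start with what sits where in `CS(=O)(=O)[N:1]=[N+:5]=[N-:4].C[C:2](C=O)=[CH2:9]>>CS(=O)(=O)[N:1]1[N:5]=[N:4][C@@:2](C)(C=O)[CH2:9]1`. On the azide, N1 carries the methanesulfonyl group, N5 is the middle nitrogen with the formal plus charge, and N4 is the terminal nitrogen with the formal minus charge. On the alkene, C9 is a methylene end, and C2 carries a methyl group and the aldehyde group. Two bonds form, N1-C9 and N4-C2. C9-C2 drops to a single bond, and N1-N5 drops to a single bond. The drawn product has a five-membered ring of N1, N5, N4, C2 and C9, with the sulfonyl group still on N1 and the methyl and aldehyde groups still on C2.

As drawn, from left to right, this step is a 1,3-dipolar cycloaddition of an azide to an alkene.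

The saddle point and the minima on both sides were optimised at B3LYP-D3(BJ)/def2-SVP, and every other level here is a single point on those geometries. At the saddle point the reacting atoms form a ring of five atoms, and the arrangement is s-cis: the oxygen of the carbonyl group on C2 lies on the same side of its bond to C2 as the double bond C9-C2. What does each of the other levels do to the barrier of this one saddle point? How high is the barrier at each level, and what is the reaction energy at each?

The level is B3LYP-D3(BJ)/def2-SVP in the gas phase, the energies are given in electronic energy and a barrier is counted from the separated molecules, unless something else is named. I take the levels one functional and one basis set at a time, each against the geometry's own level, starting with the one that keeps the geometry's basis set. Going from B3LYP-D3(BJ)/def2-SVP to PBE0-D3(BJ)/def2-SVP//B3LYP-D3(BJ)/def2-SVP, in electronic energy in the gas phase, moves the barrier, counted from the separated molecules, by 0.1 kcal/mol: the two values count as about the same. Next, that same functional on the other basis set. Going from B3LYP-D3(BJ)/def2-SVP to PBE0-D3(BJ)/def2-TZVP//B3LYP-D3(BJ)/def2-SVP, in electronic energy in the gas phase, raises the barrier, counted from the separated molecules, by 4.9 kcal/mol. Last, a different functional on that other basis set. Going from B3LYP-D3(BJ)/def2-SVP to M06-2X/def2-TZVP//B3LYP-D3(BJ)/def2-SVP, in electronic energy in the gas phase, raises the barrier, counted from the separated molecules, by 10.2 kcal/mol.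

Now the barriers themselves, in the same order of levels. The geometry's own level starts the list with an 11.7 kcal/mol barrier at B3LYP-D3(BJ)/def2-SVP in the gas phase, in electronic energy, above the separated molecules. With the first single point comes an 11.8 kcal/mol barrier at PBE0-D3(BJ)/def2-SVP//B3LYP-D3(BJ)/def2-SVP in the gas phase, in electronic energy, above the separated molecules. The second single point brings a 16.6 kcal/mol barrier at PBE0-D3(BJ)/def2-TZVP//B3LYP-D3(BJ)/def2-SVP in the gas phase, in electronic energy, above the separated molecules. The third has a 21.9 kcal/mol barrier at M06-2X/def2-TZVP//B3LYP-D3(BJ)/def2-SVP in the gas phase, in electronic energy, above the separated molecules.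

Now the reaction energies, same order again. For the geometry's own level I note a reaction energy of -22.4 kcal/mol at B3LYP-D3(BJ)/def2-SVP in the gas phase, in electronic energy, between the separate, relaxed molecules of the two sides. The first single point comes with a reaction energy of -30.2 kcal/mol at PBE0-D3(BJ)/def2-SVP//B3LYP-D3(BJ)/def2-SVP in the gas phase, in electronic energy, between the separate, relaxed molecules of the two sides. Then stands a reaction energy of -24.4 kcal/mol at PBE0-D3(BJ)/def2-TZVP//B3LYP-D3(BJ)/def2-SVP in the gas phase, in electronic energy, between the separate, relaxed molecules of the two sides. The list closes on a reaction energy of -21.8 kcal/mol at M06-2X/def2-TZVP//B3LYP-D3(BJ)/def2-SVP in the gas phase, in electronic energy, between the separate, relaxed molecules of the two sides.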